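`C/[CH:5]=[CH:3]/[CH:9]=[CH:7]/Cl.O=C/[CH:1]=[CH:2]/Cl`

Start with the bonds, and you can read them straight off the two drawings. C5-C3 drops to a single bond. C9-C7 drops to a single bond. C3-C9 rises to a double bond. C1-C2 drops to a single bond. Two new bonds form between the molecules, and they close a ring of six carbon atoms.

Who are the partners? The diene is `C/[CH:5]=[CH:3]/[CH:9]=[CH:7]/Cl`, with a methyl group on C5 and a chlorine on C7. The alkene partner is `O=C/[CH:1]=[CH:2]/Cl`, with an aldehyde group on C1 and a chlorine on C2.

Where is the fork? You can pair the ends in two ways. In path 1 and path 2, C5-C1 and C7-C2 form; path 1 runs `C/[CH:5]=[CH:3]/[CH:9]=[CH:7]/Cl.O=C/[CH:1]=[CH:2]/Cl>>C[C@H:5]1[CH:3]=[CH:9][C@@H:7](Cl)[C@H:2](Cl)[C@H:1]1C=O`. In path 3 and path 4, C5-C2 and C7-C1 form; path 3 runs `C/[CH:5]=[CH:3]/[CH:9]=[CH:7]/Cl.O=C/[CH:1]=[CH:2]/Cl>>C[C@H:5]1[CH:3]=[CH:9][C@@H:7](Cl)[C@@H:1](C=O)[C@@H:2]1Cl`. Each pairing then goes by two names: path 1 and path 3 are endo, path 2 and path 4 are exo. In all four the aldehyde group is s-cis to the C1-C2 double bond, and in all four the reacting atoms form a ring of six atoms at the transition state. Path 4 ends at `C[C@H]1C=C[C@@H](Cl)[C@H](C=O)[C@H]1Cl`, and path 2 ends at `C[C@@H]1C=C[C@H](Cl)[C@H](Cl)[C@H]1C=O`.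

What is open? How far has each new bond come on each path? How high is each barrier? Can you separate the paths at all?

Take path 1. The optimised structure has lengths of 2.37 Å for C5-C1 and 2.10 Å for C7-C2 at the transition state of path 1. How far have these bonds come? For that question, bond orders are Wiberg bond orders in the IAO basis, at B3LYP-D3(BJ)/def2-SVP. On average the two forming bonds stand at 36% of their change in bond order at the transition state of path 1. And the energy? What follows is electronic energy at ωB97M-V/def2-TZVP on geometries from B3LYP-D3(BJ)/def2-SVP in the gas phase wherever nothing else is named, with each barrier counted from the separated molecules. Path 1 has a 17.8 kcal/mol barrier in electronic energy above the separated molecules at ωB97M-V/def2-TZVP//B3LYP-D3(BJ)/def2-SVP in the gas phase on path 1.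

Now turn to path 3, the endo path of the other pairing. Its saddle point shows lengths of 2.10 Å for C5-C2 and 2.39 Å for C7-C1 at the transition state of path 3. On average the two forming bonds stand at 36% of their change in bond order. Path 3 has a 17.0 kcal/mol barrier in electronic energy above the separated molecules at ωB97M-V/def2-TZVP//B3LYP-D3(BJ)/def2-SVP in the gas phase on path 3.

Path 4 is the exo path of that same pairing. Here the calculation finds lengths of 2.08 Å for C5-C2 and 2.43 Å for C7-C1 at the transition state of path 4. On average the two forming bonds stand at 35% of their change in bond order. Path 4 comes to a 17.8 kcal/mol barrier in electronic energy above the separated molecules at ωB97M-V/def2-TZVP//B3LYP-D3(BJ)/def2-SVP in the gas phase on path 4.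

That leaves path 2, the exo path of the pairing you met at the start. Its computed structure has lengths of 2.42 Å for C5-C1 and 2.07 Å for C7-C2 at the transition state of path 2. On average the two forming bonds stand at 37% of their change in bond order. Path 2 shows an 18.2 kcal/mol barrier in electronic energy above the separated molecules at ωB97M-V/def2-TZVP//B3LYP-D3(BJ)/def2-SVP in the gas phase on path 2.

So where do the two endo paths stand? The barrier in electronic energy above the separated molecules at ωB97M-V/def2-TZVP//B3LYP-D3(BJ)/def2-SVP in the gas phase of path 3 and that of path 1 lie 0.8 kcal/mol apart, which counts as about the same. Path 3 and path 1 lie too close to name a winner. What about path 4 beside path 3? The barrier in electronic energy above the separated molecules at ωB97M-V/def2-TZVP//B3LYP-D3(BJ)/def2-SVP in the gas phase of path 4 and that of path 3 lie 0.8 kcal/mol apart, which counts as about the same. And path 2 beside path 1? The barrier in electronic energy above the separated molecules at ωB97M-V/def2-TZVP//B3LYP-D3(BJ)/def2-SVP in the gas phase on path 2, 18.2 kcal/mol, and that on path 1, 17.8 kcal/mol, are about the same. The four barriers span a range of 1.2 kcal/mol between the lowest and the highest value of the barrier in electronic energy above the separated molecules at ωB97M-V/def2-TZVP//B3LYP-D3(BJ)/def2-SVP in the gas phase in the series.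

Now look at the transition states themselves, one question at a time. Which new bond has come further on path 1? C7-C2 is further along than C5-C1 at the transition state of path 1. And on path 3? C5-C2 is further along than C7-C1 at the transition state of path 3. On path 4? At the transition state of path 4, C7-C1 is less advanced than C5-C2. On path 2? At the transition state of path 2, C5-C1 is less advanced than C7-C2. What about synchronicity? Path 1 has a synchronicity of 0.78 at the transition state of path 1, and path 3 has a synchronicity of 0.73 at the transition state of path 3. Path 4 has a synchronicity of 0.75 at the transition state of path 4, and path 2 has a synchronicity of 0.78 at the transition state of path 2. Where do these structures stand on the way to the products? The transition state is early in all four paths.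

Finally, you can compare the two sides of each reaction. For the overall change on the pairing of path 1, the calculation returns a reaction energy on path 1 of -42.7 kcal/mol in electronic energy between the separate, relaxed molecules of the two sides at ωB97M-V/def2-TZVP//B3LYP-D3(BJ)/def2-SVP in the gas phase. Next comes a reaction energy on path 3 of -45.2 kcal/mol in electronic energy between the separate, relaxed molecules of the two sides at ωB97M-V/def2-TZVP//B3LYP-D3(BJ)/def2-SVP in the gas phase. Then comes a reaction energy on path 4 of -43.9 kcal/mol in electronic energy between the separate, relaxed molecules of the two sides at ωB97M-V/def2-TZVP//B3LYP-D3(BJ)/def2-SVP in the gas phase. The fourth entry is a reaction energy on path 2 of -43.7 kcal/mol in electronic energy between the separate, relaxed molecules of the two sides at ωB97M-V/def2-TZVP//B3LYP-D3(BJ)/def2-SVP in the gas phase.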